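`CC(C)[C:7]1=[CH:9][C:4](=O)[C@@H:1]1C#N`

A cyano group sits on C1 and an isopropyl group on C7, the ring atom next to it, in the step you have in front of you: `CC(C)[C:7]1=[CH:9][C:4](=O)[C@@H:1]1C#N>>CC(C)/[C:7]([CH:9]=[C:4]=O)=[CH:1]\C#N`. The step drawn here, read from left to right, is an electrocyclic ring opening of a cyclobutenone to a vinylketene.

What do you have on the left? One molecule, built on a ring of four carbon atoms. C4 is the ring's carbonyl carbon, and the ring's double bond runs between C7 and C9. C1 is the ring's one saturated carbon: it bears a hydrogen as well as the cyano group, it is bonded to C4 and C7, and it is drawn as a stereocentre.

And on the right? Again one molecule, this time an open chain with no ring left, and with a ketene end in which C4 carries double bonds to oxygen and to C9.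

Which bond is gone? C4-C1 breaks, and the ring opens there. Which bond is new? None between atoms that were apart on the left: every other change is one of bond order. C9-C7 drops to a single bond. C4-C9 rises to a double bond. C7-C1 rises to a double bond.

What becomes of the stereocentre? C1 is no longer one on the right. In its place the drawing fixes the new double bond, with the cyano group and the isopropyl group on the same side of it.

For both reaction energies the reactant side's energy is taken off the product side's: a difference between the minima at the two ends of the path; a single level serves throughout, B3LYP-D3(BJ)/def2-SVP in the gas phase, for geometries and harmonic frequencies too; in this class one molecule becomes another. For this step the calculation gives a reaction energy of -5.4 kcal/mol in electronic energy and of -6.2 kcal/mol with zero-point energy: its correction is -0.8 kcal/mol. Zero-point energy is what vibrations hold even at absolute zero; no molecule is gained or lost here, so the correction reflects stiffer or softer vibrations, not more or fewer of them. Over all 550 computed steps in which one molecule becomes another, whatever their class, none larger than 23 non-hydrogen atoms, the median of the corrections is +0.3 kcal/mol and four in five fall between -1.0 kcal/mol and +2.1 kcal/mol; for any such step of a class not counted here the electronic reaction energy stands as the estimate; margin 1.8 kcal/mol. Counting this class alone, 127 steps give a median correction of -0.9 kcal/mol, four in five between -1.3 kcal/mol and -0.5 kcal/mol; this step lies inside that range. The finer rule puts the reaction energy with zero-point energy of a further step of the class at its electronic reaction energy less 0.9 kcal/mol, margin 0.4 kcal/mol, that range's farthest reach from its median; neither margin says how accurate a reaction energy is at this level: each measures the spread of the correction. This step by the coarser rule: -5.4 kcal/mol unchanged, against -6.2 kcal/mol from the calculation, a gap of 0.8 kcal/mol, inside that rule's margin of 1.8 kcal/mol. With the class's median instead, -5.4 kcal/mol less 0.9 kcal/mol makes -6.3 kcal/mol, 0.1 kcal/mol away from the computed -6.2 kcal/mol, inside the class's margin of 0.4 kcal/mol; of the two the class's rule lands nearer.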